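`C[CH:9]=[N+:1]=[N-:5].C[C:8]#[C:7]C1CCC1`

Two bonds have to be made in this step, C9-C7 and N5-C8, and the reaction as drawn is `C[CH:9]=[N+:1]=[N-:5].C[C:8]#[C:7]C1CCC1>>C[C@@H:9]1[N:1]=[N:5][C:8](C)=[C:7]1C1CCC1`. On the left, `C[CH:9]=[N+:1]=[N-:5]` is a chain in which C9, N1 and N5 are bonded in a row, with the formal positive charge on N1 and the formal negative charge on N5. Its partner `C[C:8]#[C:7]C1CCC1` holds the triple bond between C7 and C8. C9 carries a methyl group and one hydrogen, C8 carries a methyl group, and C7 carries a cyclobutyl group, a ring of four carbon atoms. The new bond C9-C7 joins the carbon end of the chain to the alkyne carbon that bears this ring, and the new bond N5-C8 joins the nitrogen end of the chain to the alkyne carbon that bears the methyl group. C9-N1 drops to a single bond, and C7-C8 drops to a double bond. No bond drawn on the left vanishes altogether. The product `C[C:8]1=[C:7](C2CCC2)[C@H:9](C)[N:1]=[N:5]1` holds a ring of five atoms. In that ring, double bonds link N1 to N5 and C7 to C8, and C9 is the one ring atom with four single bonds. As drawn, from left to right, this step is a 1,3-dipolar cycloaddition of a diazo compound to an alkyne.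

Along the path, energies are given in electronic energy at B3LYP-D3(BJ)/def2-SVP in the gas phase and a barrier is counted from the complex of the two partners, unless something else is named. By bond order is meant the Wiberg bond order in the IAO basis. The atoms to watch are C9 and C7 on one side, N5 and C8 on the other. 1% into the stretch of the path in which the bonds change, the electronic energy at B3LYP-D3(BJ)/def2-SVP in the gas phase stands at 11.1 kcal/mol above the complex of the two partners; C9-C7 is 2.64 Å long (bond order 0.06), N5-C8 is 2.63 Å long (0.05).

Where does the transition state lie? The transition state comes at 31% of the stretch of the path in which the bonds change. How far apart do C9 and C7, and N5 and C8, stand at that saddle point? 31% into the stretch of the path in which the bonds change, the electronic energy at B3LYP-D3(BJ)/def2-SVP in the gas phase stands at 18.5 kcal/mol above the complex of the two partners; C9-C7 is 2.27 Å long (bond order 0.29), N5-C8 is 2.32 Å long (0.25). How high does the saddle point stand? The calculation gives an 18.5 kcal/mol barrier in electronic energy above the complex of the two partners at B3LYP-D3(BJ)/def2-SVP in the gas phase. Beside it stands a 20.2 kcal/mol barrier in electronic energy above the complex of the two partners at ωB97M-V/def2-TZVP//B3LYP-D3(BJ)/def2-SVP in the gas phase. Does the transition state count as early or late? Early or late is judged here by the bond orders: on average the two forming bonds have come 26% of their way at the transition state (early under 40%, late over 60%), which makes it early; the place on the way, in per cent of the stretch, is a second measure. The path runs in one stage.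

Beyond the saddle point, C9-C7 and N5-C8 are again the bonds to read. 97% into the stretch of the path in which the bonds change, the electronic energy at B3LYP-D3(BJ)/def2-SVP in the gas phase stands at 35.3 kcal/mol below the complex of the two partners; C9-C7 is 1.57 Å long (bond order 0.97), N5-C8 is 1.58 Å long (0.97). From the point at 97% of that stretch the energy has 13.6 kcal/mol yet to fall to the minimum at the product end of the path. The step has a -48.9 kcal/mol reaction energy in electronic energy between the minima at the two ends of the path at B3LYP-D3(BJ)/def2-SVP in the gas phase.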